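In `c1cccc2c1ccc(S(=O)(=O)N(c1[c:3]c(OC[CH:8]=[CH2:5])ccc1C)CC)c2>>CCN(c1c(C)ccc2OC[C@@H:8]([CH2:5])[c:3]21)S(=O)(c1cc2ccccc2cc1)=O` one bond has to be made, C8-C3, and none has to be broken, while C5-C8 drops to a single bond. As drawn, the step is a five-membered ring closure by an aryl radical onto an allyl group.

In the reactant, C3 is the ring carbon that carries the unpaired electron and no hydrogen. It stands between the ring carbon bearing the ether oxygen and the ring carbon bearing nitrogen. That nitrogen carries an ethyl group and a naphthylsulfonyl group, and the other ring neighbour of its carbon bears a methyl group. C8 is the inner carbon of the allyl double bond, joined to the ether oxygen through a methylene group, and C5 is the terminal methylene carbon. In the product, C8 is a ring member and the unpaired electron is drawn on C5, outside the ring.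

How close are C8 and C3 at the saddle point, and how far has the allyl double bond stretched there? The calculation places a C8-C3 distance of 2.27 Å in the transition state and a C8-C3 distance of 1.53 Å in the path's last minimum. The allyl bond shows C5-C8 of length 1.32 Å at the path's start, a C5-C8 distance of 1.35 Å at the saddle and a C5-C8 distance of 1.48 Å in the path's last minimum.

What does this geometry cost, and where does the step end? For the energies, the scale is gas-phase electronic energy, from the path's first minimum. Behind both geometries and energies stands OrbMol v2, which is a neural network potential. This step has a barrier that comes to 3.4 kcal/mol. Taken as a whole, it carries a -29.4 kcal/mol reaction energy between the two end minima. The path started from a single starting conformer. The potential aims to copy ωB97M-V/def2-TZVPD.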